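`C[C:9](C)([CH:8]=O)[C:4](=O)[NH2:1]`

Four atoms carry the whole change: N1, C4, C9 and C8 form a ring of four atoms at the saddle point. In the reactant `C[C:9](C)([CH:8]=O)[C:4](=O)[NH2:1]` the quaternary carbon C9 holds two methyl groups, the formyl carbon C8 and the amide carbon C4, and C4 holds the amino nitrogen N1. The products are `C[C:9](C)=[C:4]=O` and `O=[CH:8][NH2:1]`. Reading one side against the other shows what must happen. The nitrogen leaves its carbonyl carbon, so C4-N1 breaks. The formyl group leaves the quaternary carbon, so C9-C8 breaks. The two departing groups join, so N1-C8 forms. What remains of the skeleton is C9 with its two methyl groups and the carbonyl carbon C4, and C9-C4 rises to a double bond. The whole reaction is `C[C:9](C)([CH:8]=O)[C:4](=O)[NH2:1]>>C[C:9](C)=[C:4]=O.O=[CH:8][NH2:1]`.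

The saddle point and the minima on both sides of it were optimised at one level only, and every other level enters as a single point on those structures. Two questions are open. How high is the barrier at the level of the geometries? What do the other levels give for the same set of structures? An energy needs its convention: the level is B3LYP-D3(BJ)/def2-SVP in the gas phase and the energies are given in electronic energy, unless something else is named; a barrier is counted from the minimum at the reactant end of the path.

For the passage through the four-atom arrangement the calculation finds a barrier of 57.4 kcal/mol in electronic energy above the minimum at the reactant end of the path at B3LYP-D3(BJ)/def2-SVP in the gas phase. The same hybrid method with the dispersion term taken out yields a barrier of 57.7 kcal/mol in electronic energy above the minimum at the reactant end of the path at B3LYP/def2-SVP//B3LYP-D3(BJ)/def2-SVP in the gas phase. The third level, with another density functional and another basis set, returns a barrier of 60.2 kcal/mol in electronic energy above the minimum at the reactant end of the path at ωB97M-V/def2-TZVP//B3LYP-D3(BJ)/def2-SVP in the gas phase.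

The energy between the two ends of the path is a separate quantity. At the level of the geometries it comes out as a 23.5 kcal/mol reaction energy in electronic energy between the minima at the two ends of the path at B3LYP-D3(BJ)/def2-SVP in the gas phase. Next stands a 21.8 kcal/mol reaction energy in electronic energy between the minima at the two ends of the path at B3LYP/def2-SVP//B3LYP-D3(BJ)/def2-SVP in the gas phase. The last entry is a 24.1 kcal/mol reaction energy in electronic energy between the minima at the two ends of the path at ωB97M-V/def2-TZVP//B3LYP-D3(BJ)/def2-SVP in the gas phase.

The shifts of the barrier come in the same order of levels. As for the dispersion term, at B3LYP-D3(BJ)/def2-SVP, in electronic energy, the D3(BJ) dispersion term moves the barrier, counted from the minimum at the reactant end of the path, by 0.3 kcal/mol, which counts as about the same. As for the third level, in electronic energy in the gas phase, the change from B3LYP-D3(BJ)/def2-SVP to ωB97M-V/def2-TZVP//B3LYP-D3(BJ)/def2-SVP raises the barrier, counted from the minimum at the reactant end of the path, by 2.8 kcal/mol.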